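`C[CH:2]([C:9](=O)O)[C:5](C)(N)[CH3:6]`

For the step below, how large is the barrier at each level of theory when all the levels share one set of optimised geometries?

A ring of four atoms, C2, C5, C6 and C9, carries the bond changes at the saddle point of `C[CH:2]([C:9](=O)O)[C:5](C)(N)[CH3:6]>>C/[CH:2]=[C:5](/C)N.O=[C:9](O)[CH3:6]`. In the reactant, C2 bears a methyl group and the carboxyl carbon C9, and C5 bears the amino group and two methyl groups, one of which is C6. C6-C9 is the new bond. C5-C6 breaks, C2-C9 breaks, and C5-C2 rises to a double bond. One bond forms and two break, and the one molecule ends as two.

The saddle point and the minima on both sides were optimised at B3LYP-D3(BJ)/def2-SVP, and every other level in this answer is a single point on those geometries. What does each single point do to the barrier, and what does the barrier come to at each level? What is the energy between the two ends of the path? For the energies here, energies are given in electronic energy at B3LYP-D3(BJ)/def2-SVP in the gas phase, unless something else is named, and a barrier is counted from the minimum at the reactant end of the path.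

The answer begins with the shifts. The first single point to ask about keeps the basis set of the optimisation. Set against B3LYP-D3(BJ)/def2-SVP, B3LYP/def2-SVP//B3LYP-D3(BJ)/def2-SVP moves the barrier, counted from the minimum at the reactant end of the path, by 0.3 kcal/mol, which counts as about the same, both in electronic energy in the gas phase. The second single point carries another basis set and another functional. Set against B3LYP-D3(BJ)/def2-SVP, M06-2X/def2-TZVP//B3LYP-D3(BJ)/def2-SVP raises the barrier, counted from the minimum at the reactant end of the path, by 3.9 kcal/mol, both in electronic energy in the gas phase. The third single point also carries another basis set and another functional. Set against B3LYP-D3(BJ)/def2-SVP, ωB97M-V/def2-TZVP//B3LYP-D3(BJ)/def2-SVP raises the barrier, counted from the minimum at the reactant end of the path, by 3.7 kcal/mol, both in electronic energy in the gas phase.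

The barriers themselves come next, in the same order of levels, with the optimisation's own level at the head. On the geometries optimised at B3LYP-D3(BJ)/def2-SVP, the saddle point's and those of the minima on both sides, the barrier in electronic energy above the minimum at the reactant end of the path in the gas phase comes to 75.6 kcal/mol at B3LYP-D3(BJ)/def2-SVP, 75.9 kcal/mol at B3LYP/def2-SVP, 79.5 kcal/mol at M06-2X/def2-TZVP and 79.4 kcal/mol at ωB97M-V/def2-TZVP.

Now the energy between the two ends of the path, again in this order. For the optimisation's own level there is a reaction energy in electronic energy between the minima at the two ends of the path at B3LYP-D3(BJ)/def2-SVP in the gas phase that comes to 10.6 kcal/mol. The first single point brings a reaction energy in electronic energy between the minima at the two ends of the path at B3LYP/def2-SVP//B3LYP-D3(BJ)/def2-SVP in the gas phase that comes to 8.2 kcal/mol. The second single point brings a reaction energy in electronic energy between the minima at the two ends of the path at M06-2X/def2-TZVP//B3LYP-D3(BJ)/def2-SVP in the gas phase that comes to 13.2 kcal/mol. The third single point brings a reaction energy in electronic energy between the minima at the two ends of the path at ωB97M-V/def2-TZVP//B3LYP-D3(BJ)/def2-SVP in the gas phase that comes to 14.2 kcal/mol.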